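In `Br[c:3]1[cH:5][cH:6]o[cH:1]1.N#CC/[N:4]=[CH:7]/c1ccccc1>>N#CC[N:4]1[C@H:6]2O[C@H:1]([C:3](Br)=[CH:5]2)[C@H:7]1c1ccccc1`, bromine sits on C3 of the furan ring, right beside C1, and the ring oxygen joins C1 to C6. On the other partner, C7 carries the phenyl group and N4 the cyanomethyl group. Two bonds form, C1-C7 and C6-N4. C7-N4 drops to a single bond, as do C1-C3 and C5-C6, while C3-C5 rises to a double bond. In the product the oxygen bridges C1 and C6. The step drawn here, read from left to right, is a hetero-Diels-Alder reaction of a diene with a heterodienophile. The saddle point of this step is exo, and the reacting atoms in it form a ring of six atoms.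

How high does this saddle point lie, and where do the two sides of the reaction stand relative to each other? How far do those numbers differ from level to level? The level is B3LYP-D3(BJ)/def2-SVP in the gas phase, the energies are given in electronic energy and a barrier is counted from the separated molecules, unless something else is named. The saddle point and the minima on both sides were optimised at that level, and every other level named here is a single point on those structures.

The geometry's own level places the saddle point at a barrier of 21.4 kcal/mol above the separated molecules, in electronic energy at B3LYP-D3(BJ)/def2-SVP in the gas phase. It comes with a reaction energy of -1.6 kcal/mol between the separate, relaxed molecules of the two sides, in electronic energy at B3LYP-D3(BJ)/def2-SVP in the gas phase. The first single point changes the basis set alone and yields a barrier of 25.5 kcal/mol above the separated molecules, in electronic energy at B3LYP-D3(BJ)/def2-TZVP//B3LYP-D3(BJ)/def2-SVP in the gas phase. Beside it stands a reaction energy of 4.1 kcal/mol between the separate, relaxed molecules of the two sides, in electronic energy at B3LYP-D3(BJ)/def2-TZVP//B3LYP-D3(BJ)/def2-SVP in the gas phase. From B3LYP-D3(BJ)/def2-SVP to B3LYP-D3(BJ)/def2-TZVP//B3LYP-D3(BJ)/def2-SVP the barrier, counted from the separated molecules, rises by 4.1 kcal/mol; both barriers are in electronic energy in the gas phase.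

Staying with that basis set, the next single point yields a barrier of 20.1 kcal/mol above the separated molecules, in electronic energy at PBE0-D3(BJ)/def2-TZVP//B3LYP-D3(BJ)/def2-SVP in the gas phase. Its companion is a reaction energy of -5.8 kcal/mol between the separate, relaxed molecules of the two sides, in electronic energy at PBE0-D3(BJ)/def2-TZVP//B3LYP-D3(BJ)/def2-SVP in the gas phase. From B3LYP-D3(BJ)/def2-SVP to PBE0-D3(BJ)/def2-TZVP//B3LYP-D3(BJ)/def2-SVP the barrier, counted from the separated molecules, falls by 1.3 kcal/mol; both barriers are in electronic energy in the gas phase. The two range-separated levels come next, beginning with a barrier of 26.0 kcal/mol above the separated molecules, in electronic energy at ωB97X-D/def2-TZVP//B3LYP-D3(BJ)/def2-SVP in the gas phase. It comes with a reaction energy of -2.0 kcal/mol between the separate, relaxed molecules of the two sides, in electronic energy at ωB97X-D/def2-TZVP//B3LYP-D3(BJ)/def2-SVP in the gas phase. From B3LYP-D3(BJ)/def2-SVP to ωB97X-D/def2-TZVP//B3LYP-D3(BJ)/def2-SVP the barrier, counted from the separated molecules, rises by 4.6 kcal/mol; both barriers are in electronic energy in the gas phase. The second of them yields a barrier of 23.0 kcal/mol above the separated molecules, in electronic energy at ωB97M-V/def2-TZVP//B3LYP-D3(BJ)/def2-SVP in the gas phase. Beside it stands a reaction energy of -4.8 kcal/mol between the separate, relaxed molecules of the two sides, in electronic energy at ωB97M-V/def2-TZVP//B3LYP-D3(BJ)/def2-SVP in the gas phase. From B3LYP-D3(BJ)/def2-SVP to ωB97M-V/def2-TZVP//B3LYP-D3(BJ)/def2-SVP the barrier, counted from the separated molecules, rises by 1.6 kcal/mol; both barriers are in electronic energy in the gas phase.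

The remaining level has a basis set of its own and yields a barrier of 20.4 kcal/mol above the separated molecules, in electronic energy at M06-2X/6-31G(d)//B3LYP-D3(BJ)/def2-SVP in the gas phase. Its companion is a reaction energy of -6.3 kcal/mol between the separate, relaxed molecules of the two sides, in electronic energy at M06-2X/6-31G(d)//B3LYP-D3(BJ)/def2-SVP in the gas phase. From B3LYP-D3(BJ)/def2-SVP to M06-2X/6-31G(d)//B3LYP-D3(BJ)/def2-SVP the barrier, counted from the separated molecules, moves by 1.0 kcal/mol: the two values count as about the same; both barriers are in electronic energy in the gas phase.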